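Here is the step on the board, as drawn: `c1cncc([C:8]2=[CH:3][C@@H:4]([SiH3:6])[CH:7]=[CH:9]2)c1>>c1cncc([C:8]2=[CH:9][C@H:7]([SiH3:6])[CH:4]=[CH:3]2)c1`. Two bonds to silicon are at stake: Si6-C7 forms and Si6-C4 breaks. As drawn, from left to right, this step is a [1,5]-sigmatropic shift of a silyl group around a cyclopentadiene ring.

What are you looking at in the reactant, `[SiH3:6][C@H:4]1[CH:7]=[CH:9][C:8](c2cccnc2)=[CH:3]1`? You have a ring of five carbon atoms, in the sequence C8, C3, C4, C7, C9, and back to C8. Two double bonds are drawn in that ring, C8-C3 and C7-C9, and the single bond C9-C8 joins them. C4 is the one saturated ring atom: it bears the silyl group, with Si6 carrying three hydrogens, and one hydrogen of its own.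

What else sits on the ring? C3, C7 and C9 each bear one hydrogen. C8 bears the only other substituent, a pyridine ring, joined through a carbon with one ring carbon between it and the nitrogen. Where does silicon land? Look at the ring: C7 is a direct neighbour of C4, and C8 lies on the far side of C3.

Which other bonds have to change? C4-C3 rises to a double bond, and C9-C8 rises to a double bond. C7-C9 drops to a single bond, and C8-C3 drops to a single bond. In the product, `[SiH3:6][C@@H:7]1[CH:4]=[CH:3][C:8](c2cccnc2)=[CH:9]1`, C7 is the saturated ring atom, bearing Si6 and one hydrogen, and C4 bears one hydrogen and belongs to a double bond. Is anything else touched? As drawn, the pyridine ring stays on C8 and every hydrogen stays on its atom.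

The geometries come from B3LYP-D3(BJ)/def2-SVP; the barriers, electronic energies in the gas phase, count from the reactant at its lowest located minimum. This step's barrier reads 14.3 kcal/mol at B3LYP-D3(BJ)/def2-SVP and 14.1 kcal/mol at B3LYP-D3(BJ)/def2-TZVP, a move by -0.2 kcal/mol. In its class, 212 steps computed alike, the same change comes to -0.1 kcal/mol in the median and to between -0.5 kcal/mol and +0.3 kcal/mol in eight of ten: this step lies inside that span. The class's median move, -0.1 kcal/mol, is small: what counts on a next step of this class computed alike is the allowance: the barrier at B3LYP-D3(BJ)/def2-SVP with the median added came within 0.4 kcal/mol of the barrier at B3LYP-D3(BJ)/def2-TZVP in eight of ten or more of these steps. On this step itself 14.3 kcal/mol with the median added gives 14.2 kcal/mol, 0.1 kcal/mol from the 14.1 kcal/mol at B3LYP-D3(BJ)/def2-TZVP: within that allowance.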